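Start with what the drawing can vouch for, and take nothing more on trust: `C[N+:6](=[CH2:9])[C-:3](C#N)[C:5](C1CCCC1)=[O:8]>>C[N:6]1[CH2:9][O:8][C:5](C2CCCC2)=[C:3]1C#N`. N6 carries a methyl group and a positive formal charge, and it is double-bonded to the methylene end C9. C3 carries a negative formal charge and the cyano group, and it is joined to N6 and to the acyl carbon C5. C5 holds the cyclopentyl ring and the carbonyl oxygen O8.

The step drawn here, read from left to right, is a ring closure of an acyl azomethine ylide to a 4-oxazoline.

One new bond is drawn, C9-O8, and the new ring in the product has five members. N6-C9 drops to a single bond, C5-O8 drops to a single bond, and C3-C5 rises to a double bond.

What has to be known now? The methylene carbon and the oxygen must meet, but what charge does each of them carry, and how does that charge shift on the way? Here, by bond order is meant the Wiberg bond order in the IAO basis, by charge the IAO charge, at B3LYP-D3(BJ)/def2-SVP. The calculation starts from -0.19 e on C9 at the reactant end of the path and -0.47 e on O8. The partners arrive with -0.03 e on C9 at the transition state and -0.43 e on O8.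

How close are the two atoms at that point? The optimised structures have C9-O8 measuring 2.03 Å and C9-O8 measuring 1.46 Å at the product end of the path. A distance alone proves little, so how far has the bond come electronically? C9-O8 stands at 34% of its change in bond order at the transition state. And the remaining skeleton? That same structure has C3-C5 with a bond order of 1.32, N6-C9 with a bond order of 1.45 and C5-O8 with a bond order of 1.47.

Do these changes run in one sweep or in separate parts? Along the path the bonds change in one stage. Where on the path does the transition state lie? The saddle point is early.

Only now can the energy be asked for, and its terms need stating. From here on, what follows is electronic energy at ωB97M-V/def2-TZVP on geometries from B3LYP-D3(BJ)/def2-SVP in the gas phase wherever nothing else is named, with each barrier counted from the minimum at the reactant end of the path. How high is the climb? The calculation arrives at a barrier of 7.1 kcal/mol in electronic energy above the minimum at the reactant end of the path at ωB97M-V/def2-TZVP//B3LYP-D3(BJ)/def2-SVP in the gas phase. And where does the step end? It closes with a reaction energy of -9.5 kcal/mol in electronic energy between the minima at the two ends of the path at ωB97M-V/def2-TZVP//B3LYP-D3(BJ)/def2-SVP in the gas phase.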